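`Clc1ccc(-[n:6]2[n:7][n:9][c:3](-c3ccccc3)[n:2]2)cc1`

The five-membered ring of the reactant holds four nitrogen atoms and one carbon. A chlorophenyl group sits on N6 and a phenyl group on C3, so the two substituted ring atoms are separated on one side by N2 and on the other by N7 and N9. The reaction as drawn is `Clc1ccc(-[n:6]2[n:7][n:9][c:3](-c3ccccc3)[n:2]2)cc1>>Clc1ccc([N-:6][N+:2]#[C:3]c2ccccc2)cc1.[N:7]#[N:9]`. As drawn, from left to right, this step is a loss of dinitrogen from a 2,5-disubstituted tetrazole to a nitrile imine. Two ring bonds break, C3-N9 and N6-N7, and these are the two bonds that tie the N7-N9 unit to the rest of the ring. That unit leaves as dinitrogen, with a triple bond between N7 and N9. What stays behind is the open chain of N6, N2 and C3: the chlorophenyl group remains on N6, which bears a formal negative charge; N2 bears a formal positive charge and is drawn with a triple bond to C3; and the phenyl group remains on C3.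

The saddle point of this step and the minima on both sides were optimised at B3LYP-D3(BJ)/def2-SVP, and each other level here is a single point on those geometries. How high is the barrier to losing dinitrogen at each level, and how far apart do the numbers stand? What does the reaction energy come to at each level?

Unless something else is named, an energy here is an electronic energy at B3LYP-D3(BJ)/def2-SVP in the gas phase, and a barrier is counted from the reactant at its lowest located minimum. For the saddle point, the calculation arrives at a 38.1 kcal/mol barrier in electronic energy above the reactant at its lowest located minimum at B3LYP-D3(BJ)/def2-SVP in the gas phase. The first single point yields a 44.3 kcal/mol barrier in electronic energy above the reactant at its lowest located minimum at PBE0-D3(BJ)/def2-TZVP//B3LYP-D3(BJ)/def2-SVP in the gas phase. The second single point yields a 45.8 kcal/mol barrier in electronic energy above the reactant at its lowest located minimum at ωB97X-D/6-311+G(d,p)//B3LYP-D3(BJ)/def2-SVP in the gas phase.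

Now the two ends of the path. Between the reactant and the two products, the energy change comes out as a reaction energy of 20.9 kcal/mol in electronic energy between the separate, relaxed molecules of the two sides at B3LYP-D3(BJ)/def2-SVP in the gas phase. The first single point gives a reaction energy of 25.4 kcal/mol in electronic energy between the separate, relaxed molecules of the two sides at PBE0-D3(BJ)/def2-TZVP//B3LYP-D3(BJ)/def2-SVP in the gas phase. The second gives a reaction energy of 22.6 kcal/mol in electronic energy between the separate, relaxed molecules of the two sides at ωB97X-D/6-311+G(d,p)//B3LYP-D3(BJ)/def2-SVP in the gas phase.

How far does each single-point barrier stand from the barrier at the level of the geometry? Set against B3LYP-D3(BJ)/def2-SVP, PBE0-D3(BJ)/def2-TZVP//B3LYP-D3(BJ)/def2-SVP raises the barrier, counted from the reactant at its lowest located minimum, by 6.2 kcal/mol, both in electronic energy in the gas phase. In the same order, set against B3LYP-D3(BJ)/def2-SVP, ωB97X-D/6-311+G(d,p)//B3LYP-D3(BJ)/def2-SVP raises the barrier, counted from the reactant at its lowest located minimum, by 7.7 kcal/mol, both in electronic energy in the gas phase.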